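Problem as set: take `[H]/[N:6]=[NH+:3]\[CH2-:7].N[CH:4]=O>>N[C:4](=O)[CH2:7][NH:3][NH2:6]`, where the dipole `[H]/N=[NH+]\[CH2-]` adds to the formyl carbon-hydrogen bond of `NC=O` and gives `NNCC(N)=O`. How high is the barrier, and where between the two sides does the transition state sit? The RGD1 data set reports no path followed from this saddle point at a DFT level; it assigned the saddle point to this reaction with a trained classifier. The saddle point and the energies are the set's: electronic energies at B3LYP-D3/TZVP in the gas phase, each side as the set optimised it, each molecule on its own. Ours, at B3LYP-D3(BJ)/def2-SVP on the set's geometries, are the bond orders (Wiberg, IAO basis) and the IAO charges.

Solution, reading the drawn structures. C7 is the methylene end of the dipole with the formal negative charge, N3 carries the formal positive charge, and N6 is the terminal nitrogen. C7-C4 forms, N6-H4 forms, C4-H4 breaks. In the product N3-N6 is drawn single where the reactant has a double bond. The reacting atoms C7, N3, N6, H4 and C4 make a ring of five atoms at the transition state.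

What would one expect for the height? The forecaster reasoned that breaking a carbon-hydrogen sigma bond should cost more than engaging a pi bond. It reasoned that donation from the amino group should make C4 a poorer electrophile. Against that, the forecaster thought the formyl carbon-hydrogen bond comparatively weak and the parent dipole very reactive, so it expected a barrier between those of an ordinary cycloaddition and of an insertion into an unactivated alkane. For the geometry, the forecaster argued that C4 would have to keep both H4 and C7, so the carbon-carbon contact should be long. It expected H4 to sit somewhat closer to C4 than to N6.

Now the energies. The calculation gives a barrier of 26.5 kcal/mol above the separate reactants. On the height: the blind forecast of 25.0 kcal/mol for the barrier came out 1.5 kcal/mol too low, which counts as a hit. The two sides are set apart by a reaction energy that comes to -38.1 kcal/mol. The way back has a 64.6 kcal/mol reverse barrier above the product.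

Next, the geometry of the ring. The optimised saddle point has C7-C4 at 2.30 Å and N6-H4 at 1.32 Å and C4-H4 at 1.39 Å at the transition state. The guess that H4 would sit closer to C4 than to N6 did not hold. For the carbon-carbon contact, the forecast of 2.10 Å for C7-C4 came out 0.20 Å too short. The forecast of 1.40 Å for N6-H4 came out 0.08 Å too long, which counts as a hit.

How far has each bond changed? By bond order, C7-C4 has made 35% of its change in bond order, and N6-H4 has made 50% of its change in bond order. For the breaking bond, C4-H4 has made 48% of its change in bond order. As for position: the three forming and breaking bonds have made 44% of their change in bond order on average, and the transition state is central.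

The answer: a barrier of 26.5 kcal/mol above the separate reactants at B3LYP-D3/TZVP; a central transition state.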